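`C[C@@:8]1(c2ccncc2)[CH2:9][C:6](=O)[O:4]1`

Notes to self on the lactone fragmentation. Bonds to track: C9-C6 breaks and C8-O4 breaks. Those are the two ring bonds that lie across from each other in the four-membered ring of `C[C@@:8]1(c2ccncc2)[CH2:9][C:6](=O)[O:4]1`. The ring atoms are C8, C9, C6 and O4. C8 carries the methyl group and the pyridyl ring, C9 is the methylene, C6 is the carbonyl carbon, and O4 is the ring oxygen that joins C6 to C8.

What stays from the ring are the other two ring bonds. C9-C8 rises to a double bond, which gives the alkene `C=C(C)c1ccncc1`. O4-C6 rises to a double bond as well, which gives carbon dioxide, `O=C=O`. So one molecule goes to two, and the whole step reads `C[C@@:8]1(c2ccncc2)[CH2:9][C:6](=O)[O:4]1>>C[C:8](c1ccncc1)=[CH2:9].O=[C:6]=[O:4]`.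

The saddle point and the minima on both sides were optimised at B3LYP-D3(BJ)/def2-SVP in the gas phase. All other levels are single points on those geometries. Convention for the energies: what follows is electronic energy at B3LYP-D3(BJ)/def2-SVP in the gas phase wherever nothing else is named, with each barrier counted from the reactant at its lowest located minimum.

Questions I want answered here. How high is the barrier at the level of the geometries? By how much does that number differ when another level is put on the same set of structures? What does the reaction energy look like across the same list?

Shifts come ahead of the absolute values, starting with the two levels that keep the name of the geometry's own. In the calculation, going from B3LYP-D3(BJ)/def2-SVP to B3LYP/6-31G(d)//B3LYP-D3(BJ)/def2-SVP, in electronic energy in the gas phase, moves the barrier, counted from the reactant at its lowest located minimum, by 0.2 kcal/mol, which counts as about the same. With the dispersion term kept in the name, going from B3LYP-D3(BJ)/def2-SVP to B3LYP-D3(BJ)/6-31G(d)//B3LYP-D3(BJ)/def2-SVP, in electronic energy in the gas phase, moves the barrier, counted from the reactant at its lowest located minimum, by 0.6 kcal/mol, which counts as about the same.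

Next the level that shares the basis set of the geometries: going from B3LYP-D3(BJ)/def2-SVP to PBE0-D3(BJ)/def2-SVP//B3LYP-D3(BJ)/def2-SVP, in electronic energy in the gas phase, raises the barrier, counted from the reactant at its lowest located minimum, by 5.2 kcal/mol. Then the two levels with the triple-zeta name. For one of them, going from B3LYP-D3(BJ)/def2-SVP to M06-2X/def2-TZVP//B3LYP-D3(BJ)/def2-SVP, in electronic energy in the gas phase, raises the barrier, counted from the reactant at its lowest located minimum, by 6.3 kcal/mol. For the other, going from B3LYP-D3(BJ)/def2-SVP to ωB97M-V/def2-TZVP//B3LYP-D3(BJ)/def2-SVP, in electronic energy in the gas phase, raises the barrier, counted from the reactant at its lowest located minimum, by 5.7 kcal/mol.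

Now the barriers themselves, all six side by side for later look-up: on the geometries optimised at B3LYP-D3(BJ)/def2-SVP, the saddle point's and those of the minima on both sides, the barrier in electronic energy above the reactant at its lowest located minimum in the gas phase comes to 33.8 kcal/mol at B3LYP-D3(BJ)/def2-SVP, 34.0 kcal/mol at B3LYP/6-31G(d), 33.1 kcal/mol at B3LYP-D3(BJ)/6-31G(d), 40.1 kcal/mol at M06-2X/def2-TZVP, 39.0 kcal/mol at PBE0-D3(BJ)/def2-SVP and 39.5 kcal/mol at ωB97M-V/def2-TZVP.

Reaction energies get their own paragraph. The starting value, computed for alkene plus carbon dioxide against the lactone, is a -9.0 kcal/mol reaction energy in electronic energy between the separate, relaxed molecules of the two sides at B3LYP-D3(BJ)/def2-SVP in the gas phase. The single points give a -11.3 kcal/mol reaction energy in electronic energy between the separate, relaxed molecules of the two sides at B3LYP/6-31G(d)//B3LYP-D3(BJ)/def2-SVP in the gas phase and a -7.4 kcal/mol reaction energy in electronic energy between the separate, relaxed molecules of the two sides at B3LYP-D3(BJ)/6-31G(d)//B3LYP-D3(BJ)/def2-SVP in the gas phase. After these comes a -2.1 kcal/mol reaction energy in electronic energy between the separate, relaxed molecules of the two sides at PBE0-D3(BJ)/def2-SVP//B3LYP-D3(BJ)/def2-SVP in the gas phase. The two remaining entries are a -9.7 kcal/mol reaction energy in electronic energy between the separate, relaxed molecules of the two sides at M06-2X/def2-TZVP//B3LYP-D3(BJ)/def2-SVP in the gas phase and a -7.5 kcal/mol reaction energy in electronic energy between the separate, relaxed molecules of the two sides at ωB97M-V/def2-TZVP//B3LYP-D3(BJ)/def2-SVP in the gas phase.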